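The bonds to be made in `[CH:2]#[N+:7][CH2-:1].Fc1cc(F)cc(C[C:4]#[CH:3])c1>>Fc1cc(F)cc(C[C:4]2=[CH:3][CH2:1][N:7]=[CH:2]2)c1` are C2-C4 and C1-C3, and none is broken. The step drawn here, read from left to right, is a 1,3-dipolar cycloaddition of a nitrile ylide to an alkyne. The nitrile ylide `[CH:2]#[N+:7][CH2-:1]` is a chain of three heavy atoms: C2 carries one hydrogen and a triple bond to N7, which bears the positive formal charge, and N7 is singly bonded to C1, a methylene end that bears the negative formal charge. The alkyne `[CH:3]#[C:4]Cc1cc(F)cc(F)c1` has its triple bond between C3, which carries one hydrogen, and C4, which carries a methylene group linking it to a benzene ring with fluorine atoms at both meta positions. The product `Fc1cc(F)cc(C[C:4]2=[CH:3][CH2:1][N:7]=[CH:2]2)c1` has a five-membered ring of C4, C3, C1, N7 and C2. In that ring C4-C3 is drawn as a double bond, C2 is doubly bonded to N7, and C1 is a methylene group between N7 and C3. The product bears no formal charge. The zero of every barrier is the separated molecules; barriers are told in electronic energy, at B3LYP-D3(BJ)/def2-SVP; every structure stays as optimised in the gas phase; a solvent model changes the energy alone. From the gas phase to a conductor-like polarizable continuum model of toluene this step's barrier goes from 5.5 kcal/mol to 7.0 kcal/mol: a change of +1.5 kcal/mol. Across the 305 steps counted in this class, the same change of medium shifts the barrier by +1.0 kcal/mol in the median, and by +0.6 kcal/mol to +1.4 kcal/mol in eight of ten; this step belongs to those counted and lies above that span. When a further step of the class is taken up, the barrier in the gas phase plus 1.0 kcal/mol serves as the estimate of the one in the conductor-like model of toluene, in most cases within 0.4 kcal/mol, the span's greatest distance from the median; no error of a continuum model is in that margin, only the spread of the shift. With this step's own numbers the rule reads 5.5 kcal/mol plus 1.0 kcal/mol, or 6.5 kcal/mol, and the calculation in the conductor-like model of toluene has 7.0 kcal/mol; the two lie 0.5 kcal/mol apart, outside the margin; had nothing been added, 1.5 kcal/mol would lie between the two.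

How often such an estimate holds was counted on some computed cases of the class; for further cases it may hold less often.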